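What sits on the atoms that react? Only the drawing can say: `COC(=O)[c:3]1o[cH:5][cH:8][cH:2]1.Fc1cccc([CH:7]=[O:1])c1>>COC(=O)[C@@:3]12O[C@@H:5]([CH:8]=[CH:2]1)[O:1][C@H:7]2c1cccc(F)c1`. In the left-hand molecule a five-membered ring holds one oxygen. C3 is bonded to that oxygen and to C2, and it carries the ester group. C5 is bonded to the same oxygen and carries a hydrogen, and C8 and C2 complete the ring. In the right-hand molecule C7 is double-bonded to O1 and carries a hydrogen and a benzene ring with a fluorine on it. What has to change? C3-C7 forms and C5-O1 forms, and each of these new bonds joins one molecule to the other. C7-O1 drops to a single bond, C3-C2 and C8-C5 drop to single bonds, and C2-C8 rises to a double bond.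

As drawn, from left to right, this step is a hetero-Diels-Alder reaction of a diene with a heterodienophile.

At the saddle point the reacting atoms form a ring of six atoms, and the shape is endo. That saddle point and the minima on both sides were optimised at B3LYP-D3(BJ)/def2-SVP in the gas phase, and every other level is a single point on those geometries. A sceptic needs two things. How high is the barrier where the geometry was found? What number does each other level give for the same saddle point?

One convention comes ahead of any energy: unless the sentence names something else, read every energy as electronic energy at B3LYP-D3(BJ)/def2-SVP in the gas phase and every barrier as measured from the separated molecules.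

The starting number for the climb is a 24.2 kcal/mol barrier at B3LYP-D3(BJ)/def2-SVP in the gas phase, in electronic energy, above the separated molecules. Now keep the same functional and change the basis set: what comes out? One single point brings a 23.6 kcal/mol barrier at B3LYP-D3(BJ)/6-31G(d)//B3LYP-D3(BJ)/def2-SVP in the gas phase, in electronic energy, above the separated molecules. A further basis set brings a 28.4 kcal/mol barrier at B3LYP-D3(BJ)/def2-TZVP//B3LYP-D3(BJ)/def2-SVP in the gas phase, in electronic energy, above the separated molecules. What happens when functional and basis set are both exchanged? The calculation arrives at a 22.3 kcal/mol barrier at M06-2X/6-31G(d)//B3LYP-D3(BJ)/def2-SVP in the gas phase, in electronic energy, above the separated molecules. The remaining level brings a 26.5 kcal/mol barrier at ωB97X-D/6-311+G(d,p)//B3LYP-D3(BJ)/def2-SVP in the gas phase, in electronic energy, above the separated molecules.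

And the two ends of the path, what lies between them? The geometry's own level brings a reaction energy of 12.7 kcal/mol at B3LYP-D3(BJ)/def2-SVP in the gas phase, in electronic energy, between the separate, relaxed molecules of the two sides. The next single point brings a reaction energy of 11.3 kcal/mol at B3LYP-D3(BJ)/6-31G(d)//B3LYP-D3(BJ)/def2-SVP in the gas phase, in electronic energy, between the separate, relaxed molecules of the two sides. Then comes a reaction energy of 17.3 kcal/mol at B3LYP-D3(BJ)/def2-TZVP//B3LYP-D3(BJ)/def2-SVP in the gas phase, in electronic energy, between the separate, relaxed molecules of the two sides. Another functional brings a reaction energy of 4.9 kcal/mol at M06-2X/6-31G(d)//B3LYP-D3(BJ)/def2-SVP in the gas phase, in electronic energy, between the separate, relaxed molecules of the two sides. The last of the five levels brings a reaction energy of 9.7 kcal/mol at ωB97X-D/6-311+G(d,p)//B3LYP-D3(BJ)/def2-SVP in the gas phase, in electronic energy, between the separate, relaxed molecules of the two sides.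

How far, then, does each single point stand from the barrier at the level of the geometry? Taking the basis sets in turn, going from B3LYP-D3(BJ)/def2-SVP to B3LYP-D3(BJ)/6-31G(d)//B3LYP-D3(BJ)/def2-SVP, in electronic energy in the gas phase, moves the barrier, counted from the separated molecules, by 0.6 kcal/mol: the two values count as about the same. For the next basis set, going from B3LYP-D3(BJ)/def2-SVP to B3LYP-D3(BJ)/def2-TZVP//B3LYP-D3(BJ)/def2-SVP, in electronic energy in the gas phase, raises the barrier, counted from the separated molecules, by 4.2 kcal/mol. Turning to the other functionals, going from B3LYP-D3(BJ)/def2-SVP to M06-2X/6-31G(d)//B3LYP-D3(BJ)/def2-SVP, in electronic energy in the gas phase, lowers the barrier, counted from the separated molecules, by 1.9 kcal/mol. Finally, going from B3LYP-D3(BJ)/def2-SVP to ωB97X-D/6-311+G(d,p)//B3LYP-D3(BJ)/def2-SVP, in electronic energy in the gas phase, raises the barrier, counted from the separated molecules, by 2.3 kcal/mol.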